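What the forecaster could see was the pair of drawings, the list of bonds that change, and the level and medium of the calculation to come; what it could not see was any energy, length or bond order. The reactant is `C=[CH:2][NH:5][C:8](=O)[O:3]N`. In it the vinyl carbon C2 is bonded to N5, N5 to the carbonyl carbon C8, and C8 to O3, which carries an amino group. The products are `O=[C:8]=[NH:5]` and `C=[CH:2][O:3]N`. Reading one side against the other, C2-O3 forms, N5-C2 breaks and C8-O3 breaks, so the aminooxy group moves from C8 to C2 and the remaining atoms leave as a separate molecule. The reacting atoms C2, N5, C8 and O3 make up a ring of four atoms at the transition state.

From the structures alone, the forecaster reasoned that a four-membered arrangement would make the shift costly. It thought that the migrating oxygen would have to sit roughly midway between two carbons, while N5 would have to release C2 as its bond to C8 tightened. The forecaster argued that the lone pairs on O3 could ease the passage, and that the amino group on O3 should make it a better leaving group from C8 than a plain alkoxy oxygen. The barrier was therefore expected to be high, yet below what the forecaster assumed for a shift without such relief.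

On geometry, the forecaster pictured both partial carbon-oxygen bonds as long and alike, since it thought that bond making at C2 and bond breaking at C8 were coupled through one oxygen. It guessed that the forming bond would be slightly the longer of the two, because it judged the vinyl carbon a poorer acceptor and expected the departing side to be helped by the developing product. With N5-C2 also thought to be partly broken, the forecaster concluded that the transition state would be central.

Geometry is taken up before energy. The optimised saddle point has C2-O3 measuring 1.70 Å at the transition state, against C2-O3 measuring 1.36 Å at the product end of the path. The blind forecast of 1.95 Å for C2-O3 at the transition state is 0.25 Å longer than the calculated value. The bond on the other side of the same oxygen starts as C8-O3 measuring 1.36 Å at the reactant end of the path and appears as C8-O3 measuring 1.57 Å at the transition state. For this distance, the forecast of 1.85 Å for C8-O3 is 0.28 Å longer than the calculated value. The third bond of the ring goes from N5-C2 measuring 1.40 Å at the reactant end of the path to N5-C2 measuring 1.90 Å at the transition state.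

How far each bond has come is a matter of bond orders, and here bond orders are Wiberg bond orders in the IAO basis and charges are IAO charges, at B3LYP-D3(BJ)/def2-SVP. By that count C2-O3 has made 51% of its change in bond order at the transition state, N5-C2 has made 58% of its change in bond order and C8-O3 has made 39% of its change in bond order. The calculation also finds that the three forming and breaking bonds have made 49% of their change in bond order on average. On the position of the saddle point along the path, the blind forecast that the transition state would be central holds: the saddle point is central.

The energy remains. As a convention, barriers are counted from the minimum at the reactant end of the path; unless something else is named they are given in electronic energy, in the gas phase, at ωB97M-V/def2-TZVP//B3LYP-D3(BJ)/def2-SVP. The products lie at a reaction energy of 16.7 kcal/mol in electronic energy between the minima at the two ends of the path at ωB97M-V/def2-TZVP//B3LYP-D3(BJ)/def2-SVP in the gas phase. The climb to the four-membered saddle point comes out as a 79.6 kcal/mol barrier in electronic energy above the minimum at the reactant end of the path at ωB97M-V/def2-TZVP//B3LYP-D3(BJ)/def2-SVP in the gas phase. The blind forecast of 48.0 kcal/mol for the barrier in electronic energy above the minimum at the reactant end of the path at ωB97M-V/def2-TZVP//B3LYP-D3(BJ)/def2-SVP in the gas phase lies 31.6 kcal/mol under the calculated value.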